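A: On seeing `O=[CH:5][c:7]1[n:3]c(O)c[nH]1` and `O=[CH:5][n:3]1[c-:7][nH+]cc1O`, the forecaster thought of a shift of the formyl group from a ring carbon to the ring nitrogen next to it. The drawn structures say this much: C5 is the formyl carbon, C7 the ring carbon that carries it, N3 the ring nitrogen without a hydrogen. C7-C5 breaks and C5-N3 forms. The other nitrogen keeps its hydrogen, and in the product it is drawn with a positive formal charge while C7 is drawn with a negative one.

B: What did the forecaster make of that product?

A: The forecaster reasoned that a neutral ring would be traded for a charge-separated, carbene-like one. It expected the product to lie high above the reactant. From that, the forecaster inferred that the transition state should look like the product.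

B: And the route between the two?

A: The forecaster pictured C5 bridging C7 and N3, partly bonded to both. It reasoned that such a bridge would be poorly stabilised, since the lone pair on N3 was mistakenly thought to be tied up in the ring; in the reactant that pair lies in the ring plane, outside the aromatic sextet. The hydroxyl group was expected to do little. The forecaster concluded that the barrier should be high for a shift in one step.

B: Did it commit to lengths as well?

A: Yes. The forecaster expected two partial bonds of like length, and it guessed that the breaking one would be somewhat longer than the forming one.

B: Then to the calculation, geometry before energy. What does the saddle point look like?

A: The reacting atoms C5, C7 and N3 form a ring of three atoms there, and the vibrational analysis shows a single imaginary frequency of 377i cm-1. For the forming bond the optimised structure has a C5-N3 distance of 1.63 Å at the transition state; the forecast of 1.85 Å for C5-N3 is 0.22 Å longer than the calculated value.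

B: Where does that bond end up?

A: The product minimum shows a C5-N3 distance of 1.38 Å at the product end of the path.

B: Now the bond that breaks.

A: It starts from a C7-C5 distance of 1.46 Å at the reactant end of the path. The saddle point has a C7-C5 distance of 1.79 Å at the transition state. The forecast of 1.90 Å for C7-C5 is 0.11 Å longer than the calculated value and counts as a hit.

B: Lengths are one measure. How far have the bonds changed electronically?

A: A convention is needed for that: by bond order is meant the Wiberg bond order in the IAO basis, by charge the IAO charge, at B3LYP-D3(BJ)/def2-SVP. With it, the saddle point has C5-N3 with a bond order of 0.63 at the transition state and C7-C5 with a bond order of 0.52.

B: And as a share of the whole change?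

A: C5-N3 has covered 55% of the way to its product bond order, and C7-C5 has covered 52% of the way to its product bond order. Along the whole route, along the path C5-N3 and C7-C5 change together.

B: What about the average over the two bonds?

A: The two forming and breaking bonds have made 54% of their change in bond order on average at the transition state. On the place of the saddle point along the route, the blind forecast that the transition state would be late does not hold: the transition state is central.

B: Do the charges on the three atoms move?

A: C7 goes from a charge of 0.13 e on C7 at the reactant end of the path to a charge of -0.06 e on C7 at the transition state. C5 goes from a charge of 0.22 e on C5 at the reactant end of the path to a charge of 0.29 e on C5 at the transition state. N3 goes from a charge of -0.36 e on N3 at the reactant end of the path to a charge of -0.25 e on N3 at the transition state.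

B: That leaves the energies. Under which convention?

A: Throughout, the level is ωB97M-V/def2-TZVP//B3LYP-D3(BJ)/def2-SVP in the gas phase and the energies are given in electronic energy, unless something else is named; a barrier is counted from the minimum at the reactant end of the path. The two ends of the route are separated by a reaction energy of 25.3 kcal/mol in electronic energy between the minima at the two ends of the path at ωB97M-V/def2-TZVP//B3LYP-D3(BJ)/def2-SVP in the gas phase.

B: How high is the climb to the saddle point?

A: The calculation finds a 62.7 kcal/mol barrier in electronic energy above the minimum at the reactant end of the path at ωB97M-V/def2-TZVP//B3LYP-D3(BJ)/def2-SVP in the gas phase. The blind forecast of 60.0 kcal/mol for the barrier in electronic energy above the minimum at the reactant end of the path at ωB97M-V/def2-TZVP//B3LYP-D3(BJ)/def2-SVP in the gas phase lies 2.7 kcal/mol under the calculated value.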